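The forecaster could see the structures and the bonds that change, along with the level and the medium; it could see no number of the calculation. The step as drawn runs `Br[C:1]([CH:3]=[CH2:5])=[CH2:2].c1cncc(C[CH:4]=[O:8])c1>>Br[C:1]1=[CH:3][CH2:5][O:8][C@@H:4](Cc2cccnc2)[CH2:2]1`.

The step drawn here, read from left to right, is a hetero-Diels-Alder reaction of a diene with a heterodienophile.

Partner A is `[CH2:5]=[CH:3][C:1](=[CH2:2])Br`, which bears C1, C2, C3 and C5, and partner B is `[O:8]=[CH:4]Cc1cccnc1`, which bears C4 and O8. C2 and C5 are the two ends of the diene, with the bromine on C1, and C4 and O8 are the carbon and oxygen of the aldehyde group. A pyridine ring hangs on C4 through a methylene group. The bonds C2-C4 and C5-O8 form, and the product holds a ring of six atoms. C1-C3 rises to a double bond, while C2-C1, C3-C5 and C4-O8 each drop to a single bond.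

How high should the climb be? The forecaster reasoned that a carbonyl group with no Lewis acid beside it is a poor partner for a diene. It expected a barrier above that of a comparable reaction between carbon partners alone. The forecaster judged the bromine on C1 a weak perturbation of that barrier.

Which forming bond should be the shorter? The forecaster pictured the diene giving from its occupied orbital into the empty orbital of the carbonyl group. That orbital was expected to have its largest coefficient on carbon. C2-C4 should then be the shorter forming bond, and C5-O8 should stay considerably longer.

Where on the path should the transition state stand? The forecaster expected a moderate release of energy from a step that would give up the conjugation of the diene. With uneven bonds and that energy release, the transition state should be central.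

Now the climb itself. What follows is electronic energy at B3LYP-D3(BJ)/def2-TZVP on geometries from B3LYP-D3(BJ)/def2-SVP in the gas phase, with each barrier counted from the separated molecules, wherever nothing else is named. For the cost of bending each partner into shape, the 25.9 kcal/mol of electronic energy to distort partner A, the 13.4 kcal/mol of electronic energy to distort partner B and the electronic interaction energy of -21.7 kcal/mol between them add up to the barrier of 17.6 kcal/mol in electronic energy above the separated molecules at B3LYP-D3(BJ)/def2-SVP in the gas phase. The step as a whole then has a barrier that comes to 22.0 kcal/mol in electronic energy above the separated molecules at B3LYP-D3(BJ)/def2-TZVP//B3LYP-D3(BJ)/def2-SVP in the gas phase. The blind forecast of 26.0 kcal/mol for the barrier in electronic energy above the separated molecules at B3LYP-D3(BJ)/def2-TZVP//B3LYP-D3(BJ)/def2-SVP in the gas phase lies 4.0 kcal/mol over the calculated value.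

The product side of the step carries a -23.0 kcal/mol reaction energy in electronic energy between the separate, relaxed molecules of the two sides at B3LYP-D3(BJ)/def2-TZVP//B3LYP-D3(BJ)/def2-SVP in the gas phase.

What do the forming bonds measure at the transition state? The optimised structure has C2-C4 measuring 2.03 Å at the transition state. The forecast of 2.05 Å for C2-C4 is 0.02 Å longer than the calculated value and counts as a hit. At the oxygen, the same structure shows C5-O8 measuring 2.05 Å. The forecast of 2.35 Å for C5-O8 is 0.30 Å longer than the calculated value.

What motion carries the molecules across? The calculation has a single imaginary frequency of 560i cm-1, and the path runs in one stage. Within that motion, of the stretching of the two forming bonds in the imaginary mode, C2-C4 makes up 66%.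

How far have the bonds come at that point? By bond order is meant the Wiberg bond order in the IAO basis, by charge the IAO charge, at B3LYP-D3(BJ)/def2-SVP. On the carbon side, C2-C4 has covered 48% of the way to its product bond order at the transition state. On the oxygen side, C5-O8 has covered 34% of the way to its product bond order. The two forming bonds have made 41% of their change in bond order on average, with a synchronicity of 0.83 at the transition state. The blind forecast that the transition state would be central holds: the transition state is central. With the geometries unchanged, a better level, ωB97M-V/def2-TZVP, gives this step a barrier of 23.7 kcal/mol and a reaction energy of -30.4 kcal/mol.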